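I start from the drawn diazoketone `CC(=O)O[C@@H:6](C)[C:3](=O)[CH:4]=[N+:9]=[N-:2]`. C6 carries a methyl group, a hydrogen and the acetate oxygen. C6 is bonded to C3, the carbonyl carbon. C3 is bonded to C4, which carries a hydrogen and the diazo nitrogens N9 and N2.

Which bonds change? C6-C4 forms. C6-C3 breaks. C4-N9 breaks. C6 moves from C3 over to C4. Dinitrogen leaves. What remains is the ketene `CC(=O)O[C@@H](C)C=C=O`.

Now I turn to the groups. The forecaster reasoned that dinitrogen is an excellent leaving group and that this makes the step feasible. The cost should come from stretching a strong carbon-carbon bond with the new bond to C4 only beginning. The forecaster reasoned that the methyl group helps C6 carry partial positive character. The acetate oxygen should pull density away from C6 and blunt that help. From these effects the forecaster judged the height of the barrier. At the saddle point C6-C3 should be stretched yet still a real partial bond. The new bond C6-C4 should be only loosely established. The forecaster reasoned that stretching a single bond would remove more bonding than the distant new contact would supply. The forecaster concluded that C6-C3 would be further along than C6-C4.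

I go to the saddle point. The path runs in one stage. I begin with C6-C3 measuring 1.54 Å at the reactant end of the path and C4-N9 measuring 1.31 Å. The optimised structure then has lengths of 2.31 Å for C6-C4 and 1.68 Å for C6-C3 and 2.25 Å for C4-N9 at the transition state. The forecast of 2.05 Å for C6-C4 was 0.26 Å too short. For the bond that C3 gives up, the forecast of 1.78 Å for C6-C3 was 0.10 Å too long, which counts as a hit.

How far has each bond come? The bond orders are of Wiberg's kind, in the IAO basis and the charges are IAO charges, at B3LYP-D3(BJ)/def2-SVP. C6-C4 stands at 20% of its change in bond order at the transition state. C6-C3 stands at 27% of its change in bond order. C4-N9 stands at 87% of its change in bond order. Along the path C6-C4 lags behind C4-N9, and along the path C6-C3 lags behind C4-N9. Comparing the two carbon-carbon bonds at C6, the blind forecast that C6-C3 would be further along than C6-C4 at the transition state has the numbers leaning in its favour: they put C6-C3 ahead, though not by enough on every measure for a firm call. On average the three forming and breaking bonds stand at 45% of their change in bond order at the transition state. The saddle point is central.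

What of the atoms left over? I find C3-C4 with a bond order of 1.47 at the transition state and N9-N2 with a bond order of 2.94. And the departing nitrogen? I set a charge of 0.26 e on N9 at the reactant end of the path beside a charge of 0.02 e on N9 at the transition state.

Now the height. What follows is electronic energy at ωB97X-D/def2-TZVP on geometries from B3LYP-D3(BJ)/def2-SVP in the gas phase wherever nothing else is named, with each barrier counted from the minimum at the reactant end of the path. With the saddle point and the minima on both sides kept as optimised at B3LYP-D3(BJ)/def2-SVP, the barrier in electronic energy above the minimum at the reactant end of the path in the gas phase comes to 49.1 kcal/mol at B3LYP-D3(BJ)/def2-SVP, 43.3 kcal/mol at M06-2X/def2-TZVP, 54.6 kcal/mol at PBE0-D3(BJ)/def2-SVP, 44.7 kcal/mol at ωB97X-D/6-311+G(d,p) and 45.0 kcal/mol at ωB97X-D/def2-TZVP. The blind forecast of 27.0 kcal/mol for the barrier in electronic energy above the minimum at the reactant end of the path at ωB97X-D/def2-TZVP//B3LYP-D3(BJ)/def2-SVP in the gas phase was 18.0 kcal/mol too low.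

Does a polar medium matter? Going from the gas phase to a conductor-like polarizable continuum model of acetonitrile at B3LYP-D3(BJ)/def2-SVP, in electronic energy, lowers the barrier, counted from the reactant at its lowest located minimum, by 1.4 kcal/mol.

Where does the step end? The calculation closes it with a -33.1 kcal/mol reaction energy in electronic energy between the minima at the two ends of the path at ωB97X-D/def2-TZVP//B3LYP-D3(BJ)/def2-SVP in the gas phase.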